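`CC(C)(C)[C@@H:3]1[CH:1]=[CH:4][CH2:8][C:7](=O)[O:2]1`

A tert-butyl group sits on C3, the ring carbon that also bears one hydrogen and is bonded to the ring oxygen O2. Next to C3 stands C1, and C1 is joined to C4 by the one carbon-carbon double bond of the reactant. C1 and C4 each carry one hydrogen. C4 is bonded to C8, a methylene, and C8 is bonded to C7, the carbonyl carbon, which closes the ring through O2. The whole reactant is `CC(C)(C)[C@@H:3]1[CH:1]=[CH:4][CH2:8][C:7](=O)[O:2]1`, a ring of six atoms.

What has to happen to these atoms on the way to the products? Two bonds break, C3-O2 and C8-C7. C1-C3 rises to a double bond, C8-C4 rises to a double bond, and C4-C1 drops to a single bond. O2-C7 rises to a double bond as well. C7 holds two oxygens, the carbonyl oxygen and O2, and both stay on it. None of the bonds of the tert-butyl group is on the list of changes. The fragments are the diene `[CH2:8]=[CH:4]/[CH:1]=[CH:3]\C(C)(C)C`, which keeps the tert-butyl group on C3, and carbon dioxide, `O=C=O`.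

As drawn, from left to right, this step is a retro-hetero-Diels-Alder loss of carbon dioxide from a 3,6-dihydro-2-pyranone to a diene.

How should such a change run? From the structures one would expect the electrons to move around the ring atoms in one cyclic shift. The forecaster reasoned that neither a zwitterion nor a diradical would be stabilised well enough to appear as an intermediate, so the path should run in one stage.

Which of the two breaking bonds should go sooner? Stretching C3-O2 was expected to build positive character at C3, and the allyl unit and the alkyl group should absorb it. The forecaster pictured the departing oxygen as part of a carboxylate-like fragment. The forecaster argued that C8-C7 would have no comparable help. It assumed that this bond would give way as the carbonyl fragment straightened. It concluded that the carbon-oxygen bond would lead and the carbon-carbon bond would follow.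

How high should the summit be, and how far along the path? The forecaster judged that a stable closed-shell reactant would need strong heating to enter the cyclic shift. The transition state should come late on the path, with both ring bonds stretched and the carbon dioxide unit close to linear.

The path itself comes next. Energies are given in electronic energy at B3LYP-D3(BJ)/def2-SVP in the gas phase, unless something else is named, and a barrier is counted from the minimum at the reactant end of the path. The bond orders are of Wiberg's kind, in the IAO basis.

What do the two breaking ring bonds look like on the climb? In the calculation, at 25% of the stretch of the path in which the bonds change the electronic energy at B3LYP-D3(BJ)/def2-SVP in the gas phase is 32.2 kcal/mol above the minimum at the reactant end of the path, with C8-C7 at 1.55 Å (bond order 0.91), C3-O2 at 1.94 Å (0.65).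

Where is the summit of this path? The transition state lies at 59% of the stretch of the path in which the bonds change. The saddle point carries a barrier of 48.3 kcal/mol in electronic energy above the minimum at the reactant end of the path at B3LYP-D3(BJ)/def2-SVP in the gas phase. Beside it stands a barrier of 55.4 kcal/mol in electronic energy above the minimum at the reactant end of the path at ωB97M-V/def2-TZVP//B3LYP-D3(BJ)/def2-SVP in the gas phase. On the height of the summit, the blind forecast of 42.0 kcal/mol for the barrier in electronic energy above the minimum at the reactant end of the path at B3LYP-D3(BJ)/def2-SVP in the gas phase was 6.3 kcal/mol too low. The blind forecast that the transition state would be late does not hold: judged by how far the bond changes have come, the transition state is central.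

Do the two breaking bonds go together or one after the other? C3-O2 is half changed at 42% of the stretch of the path in which the bonds change, and C8-C7 is half changed at 65% of that stretch. At the transition state, C8-C7 is less advanced than C3-O2. The sequence: the blind forecast that C3-O2 would change before C8-C7 along the path holds: along the path C3-O2 changes before C8-C7. The forecast that the path would run in one stage holds: along the path the bonds change in one stage.

What remains to be seen is the same pair of bonds on the other side of the saddle point. On that side, at 75% of the stretch of the path in which the bonds change the electronic energy at B3LYP-D3(BJ)/def2-SVP in the gas phase is 43.5 kcal/mol above the minimum at the reactant end of the path, with C8-C7 at 2.01 Å (bond order 0.31), C3-O2 at 2.41 Å (0.07).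

At 75% of that stretch the path is not yet at its end: the energy there lies 35.8 kcal/mol above the minimum at the product end of the path. The step as a whole carries a 7.7 kcal/mol reaction energy in electronic energy between the minima at the two ends of the path at B3LYP-D3(BJ)/def2-SVP in the gas phase.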